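The same two molecules stand at the start of all four paths: the furan `Br[c:6]1[cH:7][cH:5]o[cH:3]1` and the alkene `O=C/[CH:2]=[CH:4]/C(F)(F)F`. In the furan, C3 and C5 are the two carbons bonded to oxygen; C3 stands next to C6, and C6 carries the bromine. In the alkene, C2 carries the aldehyde group and C4 carries the trifluoromethyl group. Two bonds form on every path, and the pairing of the atoms is what differs. On the meta paths C5-C4 and C3-C2 form, as in `Br[c:6]1[cH:7][cH:5]o[cH:3]1.O=C/[CH:2]=[CH:4]/C(F)(F)F>>O=C[C@@H:2]1[C@@H:3]2O[C@@H:5]([CH:7]=[C:6]2Br)[C@H:4]1C(F)(F)F`. On the para paths C5-C2 and C3-C4 form, as in `Br[c:6]1[cH:7][cH:5]o[cH:3]1.O=C/[CH:2]=[CH:4]/C(F)(F)F>>O=C[C@H:2]1[C@H:5]2O[C@H:3]([C:6](Br)=[CH:7]2)[C@@H:4]1C(F)(F)F`. On every path C7-C6 rises to a double bond, while C5-C7 and C6-C3 drop to single bonds, and the double bond between C2 and C4 drops to a single bond. In every product the carbons C2, C3, C4, C5, C6 and C7 form one six-membered ring, the oxygen bridges C3 and C5, and the bromine stays on C6. Each pairing then divides by name into an exo and an endo path, and the products differ in configuration: `O=C[C@H:2]1[C@H:4](C(F)(F)F)[C@@H:5]2[CH:7]=[C:6](Br)[C@H:3]1O2` for exo meta, `O=C[C@H:2]1[C@H:4](C(F)(F)F)[C@H:5]2[CH:7]=[C:6](Br)[C@@H:3]1O2` for endo meta, `O=C[C@@H:2]1[C@@H:4](C(F)(F)F)[C@@H:3]2O[C@H:5]1[CH:7]=[C:6]2Br` for exo para and `O=C[C@@H:2]1[C@@H:4](C(F)(F)F)[C@H:3]2O[C@@H:5]1[CH:7]=[C:6]2Br` for endo para. Three questions are open. How far apart are the new bonds at each transition state? How high is each barrier? Do the pairing and the exo or endo name separate the paths? By bond order is meant the Wiberg bond order in the IAO basis, by charge the IAO charge, at B3LYP-D3(BJ)/def2-SVP. At each transition state the reacting atoms form a ring of six atoms, with the aldehyde's carbonyl group s-cis to the C2-C4 double bond, and the transition state is central in all four paths. Unless something else is named, an energy here is an electronic energy at ωB97M-V/def2-TZVP on geometries from B3LYP-D3(BJ)/def2-SVP in the gas phase, and a barrier is counted from the separated molecules. The exo meta path is the place to begin, with 1.98 Å for C5-C4 and 2.32 Å for C3-C2 at the transition state of the exo meta path. This path has a barrier on the exo meta path of 13.9 kcal/mol in electronic energy above the separated molecules at ωB97M-V/def2-TZVP//B3LYP-D3(BJ)/def2-SVP in the gas phase. The endo meta path comes next, and the optimised structure has 1.94 Å for C5-C4 and 2.46 Å for C3-C2 at the transition state of the endo meta path. The calculation assigns this path a barrier on the endo meta path of 15.0 kcal/mol in electronic energy above the separated molecules at ωB97M-V/def2-TZVP//B3LYP-D3(BJ)/def2-SVP in the gas phase. Turning to the other pairing, the exo para structure has 2.38 Å for C5-C2 and 1.96 Å for C3-C4 at the transition state of the exo para path. This path shows a barrier on the exo para path of 15.4 kcal/mol in electronic energy above the separated molecules at ωB97M-V/def2-TZVP//B3LYP-D3(BJ)/def2-SVP in the gas phase. The endo para structure, finally, has 2.49 Å for C5-C2 and 1.93 Å for C3-C4 at the transition state of the endo para path. This path comes to a barrier on the endo para path of 14.0 kcal/mol in electronic energy above the separated molecules at ωB97M-V/def2-TZVP//B3LYP-D3(BJ)/def2-SVP in the gas phase. All four barriers share one zero, the separated molecules, and they cover a range of 1.5 kcal/mol between the lowest and the highest value of the barrier in electronic energy above the separated molecules at ωB97M-V/def2-TZVP//B3LYP-D3(BJ)/def2-SVP in the gas phase in the series. The barrier in electronic energy above the separated molecules at ωB97M-V/def2-TZVP//B3LYP-D3(BJ)/def2-SVP in the gas phase of the endo para path and that of the exo meta path lie 0.1 kcal/mol apart, which counts as about the same. The exo meta path and the endo para path lie too close to name a winner. Within the meta pairing, going from the endo meta path to the exo meta path lowers the barrier in electronic energy above the separated molecules at ωB97M-V/def2-TZVP//B3LYP-D3(BJ)/def2-SVP in the gas phase by 1.1 kcal/mol, from 15.0 kcal/mol to 13.9 kcal/mol. Within the para pairing, the barrier in electronic energy above the separated molecules at ωB97M-V/def2-TZVP//B3LYP-D3(BJ)/def2-SVP in the gas phase on the exo para path, 15.4 kcal/mol, is higher than that on the endo para path, 14.0 kcal/mol. Between the two exo paths, going from the exo meta path to the exo para path raises the barrier in electronic energy above the separated molecules at ωB97M-V/def2-TZVP//B3LYP-D3(BJ)/def2-SVP in the gas phase by 1.5 kcal/mol, from 13.9 kcal/mol to 15.4 kcal/mol. What of the reaction energies? In rising order of the reaction energy in electronic energy between the separate, relaxed molecules of the two sides at ωB97M-V/def2-TZVP//B3LYP-D3(BJ)/def2-SVP in the gas phase: the endo meta path, -18.1 kcal/mol, and the exo meta path, -18.0 kcal/mol, and the endo para path, -17.8 kcal/mol, and the exo para path, -17.2 kcal/mol, about the same. Which of the two new bonds has come further at each transition state? For the meta pairing, C5-C4 is further along than C3-C2 at the transition state of the endo meta path, and at the transition state of the exo meta path, C3-C2 is less advanced than C5-C4. For the para pairing, at the transition state of the endo para path, C5-C2 is less advanced than C3-C4, and C3-C4 is further along than C5-C2 at the transition state of the exo para path.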